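Start at the reactant end of the path, where every bond is still as drawn. The reaction, with its reacting atoms labelled, is `C[Si](C)(C)C[C:9](=[CH2:3])[N-:5][N+:8]#[C:6]C>>C[Si](C)(C)C[C:9]1=[N:5][N:8]=[C:6](C)[CH2:3]1`. As drawn, from left to right, this step is a 1,5-electrocyclisation of an N-vinyl nitrile imine.

Reading along the reactant, the atoms that take part are linked in the order C3, C9, N5, N8, C6. C3 is a bare methylene end, carrying two hydrogens and joined by a double bond to C9. C9 is the inner carbon of that alkene, and a single bond links it to N5. N5 carries the formal negative charge and has no group on it. N8 carries the formal positive charge, also has no group on it, and is joined by a triple bond to C6. Besides N8, the one neighbour of C6 is a methyl group.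

The group a synthetic chemist notices on the drawing stands on C9: a trimethylsilylmethyl group. A methylene stands between C9 and the silicon, so the silicon is not itself on a reacting atom.

Now the bookkeeping. The two ends of the row, C3 and C6, meet. C6-C3 forms, and that is the one new bond of the step. No bond breaks as drawn. N5-C9 rises to a double bond. C9-C3 drops to a single bond. C6-N8 drops to a double bond. N5-N8 is drawn as a single bond on both sides. The formal charges on N5 and N8 are gone from the drawn product.

The product is a neutral five-membered ring with two neighbouring nitrogens, and it is an isomer of the reactant. No hydrogen moves. C3 is now the ring methylene between C6 and C9, with its two hydrogens. C6 keeps its methyl group and C9 keeps its trimethylsilylmethyl group, and these two ring carbons flank C3.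

Counted from the minimum at the reactant end of the path, the energies are electronic, at B3LYP-D3(BJ)/def2-SVP in the gas phase; how far a bond has come is measured by the share made of its change in Wiberg bond order from end to end of the path. 16.5 kcal/mol is the barrier, -41.0 kcal/mol the reaction energy. The saddle point has C6-C3 at 2.42 Å (bond order 0.31). 26%: so far the forming bond has come at the saddle point; over 104 steps of the class, computed alike, the median is 26%, and the middle eight tenths run from 25% to 28%: this step lies at that median. These steps split at their median reaction energy, -39.9 kcal/mol: the more downhill half has its saddle points at a median of 26%, the other half at 27%: within a point of each other: in this class the two halves do not part; this step is of the more downhill half. Three classes computed alike, in the order of their median reaction energies, each with that median and with the median of how far the bonds have come at its saddle points: this step's own class, 104 steps: -39.9 kcal/mol, 26%; 157 steps of the kind a Diels-Alder reaction of a 2-pyrone with an alkyne: -31.9 kcal/mol, 33%; 73 steps of the kind a selenoxide syn elimination: -6.7 kcal/mol, 46%. In this step's class the bonds have come within 2 points of the class's median in eight of ten or more of the steps: so much to allow for on a next step of the class. On the same geometries the more reliable ωB97M-V/def2-TZVP gives this step a reaction energy of -51.8 kcal/mol. At ωB97M-V/def2-TZVP the median reaction energy for this step's class would be about -51 kcal/mol in place of -39.9 kcal/mol.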